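Groups first, read off `C/[CH:4]=[CH:8]/[CH:5]=[CH2:9].CC1(C)CC(C)(C)[C:1]1=[S:7]>>CC1(C)CC(C)(C)[C:1]12[CH2:9][CH:5]=[CH:8][C@@H:4](C)[S:7]2`: C4 carries a methyl group and one hydrogen, C9 is a methylene end, and C1, the thiocarbonyl carbon, sits between two ring carbons that each bear two methyl groups. As drawn, from left to right, this step is a hetero-Diels-Alder reaction of a diene with a thiocarbonyl compound. The diene is a chain of five carbons: the methyl carbon, then C4, C8, C5 and C9, with double bonds at C8-C4 and C9-C5 and a single bond at C5-C8. The thiocarbonyl compound is a four-membered all-carbon ring; its fourth ring atom is a methylene carbon, and S7 is double-bonded to C1. The product side is one molecule. C9-C1 forms. C4-S7 forms. These two bonds form, and no pair of atoms comes apart. C1-S7 drops to a single bond. C9-C5 drops to a single bond. C8-C4 drops to a single bond. C5-C8 rises to a double bond. The new six-membered ring runs through C1, C9, C5, C8, C4 and S7. C1 is now a spiro atom, shared with the four-membered ring. C4 bears S7, C8, its methyl group and its hydrogen, and is drawn as a stereocentre of one configuration. Reaction energies are differences between the separate, relaxed molecules of the two sides; one set of geometries, optimised at B3LYP-D3(BJ)/def2-SVP, serves both levels; all energies are electronic energies in the gas phase. At B3LYP-D3(BJ)/def2-SVP this step's reaction energy is -29.2 kcal/mol; at B3LYP-D3(BJ)/def2-TZVP it is -22.6 kcal/mol, a shift of +6.6 kcal/mol. Within the class, over 160 counted steps, shifts run from +4.4 kcal/mol to +6.3 kcal/mol in eight cases of ten, with a median of +5.4 kcal/mol; among those counted, this step lies over that span. For a further step of this class, the estimate of the reaction energy at B3LYP-D3(BJ)/def2-TZVP is the value at B3LYP-D3(BJ)/def2-SVP plus 5.4 kcal/mol, with a margin of 1.0 kcal/mol (how far that span reaches from its median); the margin tells how well the one level can stand in for the other in this class, not how accurate either is. Applied to this step, the rule turns -29.2 kcal/mol into -23.8 kcal/mol (plus 5.4 kcal/mol), where B3LYP-D3(BJ)/def2-TZVP gives -22.6 kcal/mol, a gap of 1.2 kcal/mol, outside the margin; if the 5.4 kcal/mol is left out, the gap comes to 6.6 kcal/mol. This step's reaction energy is better taken from ωB97M-V/def2-TZVP, which on the same geometries gives -31.8 kcal/mol.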